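The question is which bonds change in the step `O=[C:7]=[CH2:6].FC=[C:1]=[O:4]>>O=[C:7]1[CH2:6]/[C:1](=C/F)[O:4]1`, and what its reaction energy comes to. Read off the drawing, `[CH2:6]=[C:7]=O` is the parent ketene, with the methylene end C6 double-bonded to the ketene carbon C7, and `[O:4]=[C:1]=CF` is fluoroketene, with the fluorine on the carbon next to its ketene carbon C1, which is double-bonded to O4. As drawn, from left to right, this step is a [2+2] cycloaddition of two ketenes to a 4-alkylidene beta-lactone (the diketene type). The methylene end C6 of the parent ketene bonds to C1 of fluoroketene, and C6-C1 is a new bond. The oxygen O4 of fluoroketene bonds to C7 of the parent ketene, and C7-O4 is a new bond. C6-C7 drops to a single bond, and C1-O4 drops to a single bond. No pair of atoms is parted outright. The product `O=[C:7]1[CH2:6]/[C:1](=C/F)[O:4]1` holds one four-membered ring. At C1, the fluorine-bearing carbon stands outside the ring, joined by a double bond, and at C7 the carbonyl oxygen stands outside the ring. For both reaction energies the reactant side's energy is taken off the product side's: a difference between the separate, relaxed molecules of the two sides; in this class two molecules become one; the level is B3LYP-D3(BJ)/def2-SVP in the gas phase, for geometries and harmonic frequencies too. The electronic reaction energy of this step, -38.1 kcal/mol, becomes -32.6 kcal/mol with zero-point energy: the correction amounts to +5.5 kcal/mol. Every vibration keeps some energy even at absolute zero, its zero-point energy; where two molecules join, part of their translation and rotation turns into new vibrations, which add to the product side's zero-point energy. Class aside, over 22,029 computed steps in which two molecules become one, none larger than 28 non-hydrogen atoms, the correction has a median of +4.5 kcal/mol, and four in five lie between +3.4 kcal/mol and +5.6 kcal/mol; for a similar step of a class not counted here: add 4.5 kcal/mol to its electronic reaction energy; margin 1.1 kcal/mol. That margin comes from the classes counted, most of them cycloadditions, and holds less often outside them. +4.1 kcal/mol is the median correction of 134 counted steps of this one class; four in five of them lie from +3.8 kcal/mol to +4.7 kcal/mol; this step's own correction lies over that range. To estimate the reaction energy with zero-point energy of a further step of this class, add 4.1 kcal/mol to its electronic reaction energy and allow 0.6 kcal/mol, as far as that range reaches from the median; the margins told here describe the correction's spread, not the reaction energy's accuracy. For this step the count of molecules alone leads to -33.6 kcal/mol, the calculation to -32.6 kcal/mol: a gap of 1.0 kcal/mol, inside the count's margin of 1.1 kcal/mol. The class's rule yields -38.1 kcal/mol plus 4.1 kcal/mol, that is -34.0 kcal/mol, and leaves 1.4 kcal/mol to the computed -32.6 kcal/mol: outside the class's margin of 0.6 kcal/mol; on this step the rule by the count of molecules is the closer of the two.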